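Let us draw the four dienes side by side: `[CH2:3]=[CH:2]/[CH:8]=[CH:7]/OC`, `[CH2:3]=[CH:2]/[CH:8]=[CH:7]/[N+](=O)[O-]`, `[CH2:3]=[CH:2]/[CH:8]=[CH:7]/C` and `[CH2:3]=[CH:2]/[CH:8]=[CH:7]/SC`. Each has a methylene end, C3, and at the other end C7, which bears one hydrogen and the group that varies. Between them stand C2 and C8, each with one hydrogen. Across from every diene we draw the same dienophile, `O=C/[CH:4]=[CH:6]/C(F)(F)F`, with an aldehyde group on C4 and a trifluoromethyl group on C6. The varied group therefore sits directly on a reacting atom, and C3 carries hydrogens alone.

Let us follow one member through, `CO/[CH:7]=[CH:8]/[CH:2]=[CH2:3].O=C/[CH:4]=[CH:6]/C(F)(F)F>>CO[C@H:7]1[CH:8]=[CH:2][CH2:3][C@H:6](C(F)(F)F)[C@H:4]1C=O`, and note what all four share. C3-C6 forms and C7-C4 forms. C2-C8 rises to a double bond, while C3-C2, C8-C7 and C6-C4 each drop to a single bond. The product of each member holds a ring of six atoms: C3, C6, C4, C7, C8 and C2.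

How do we sort the groups as drawn? Methoxy and methylthio both reach C7 through an atom with two bonds and a methyl group beyond it: oxygen in the one, sulfur in the other. The methyl group reaches C7 through carbon. The nitro group reaches it through a nitrogen with a formal positive charge, and that nitrogen bears two oxygens, one of them with a formal negative charge.

What should such a change do to the barrier? The forecaster reasoned that the barrier would depend mainly on how well the diene could push electron density into the dienophile. The forecaster argued that the nitro group would pull density out of the diene and would give the highest barrier. The methyl group was thought to be a weak donor that would land in the middle. The forecaster judged that methoxy and methylthio would both donate a lone pair and would bring the barrier well below that of methyl. The forecaster expected that the sulfur lone pair would raise the frontier orbital of the diene further than the oxygen lone pair. The forecaster reasoned that the barriers would run from methylthio through methoxy and methyl up to nitro. Methoxy should lie close behind methylthio, and methyl should lie clearly above both.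

Time to put energies on the board: the level is ωB97M-V/def2-TZVP//B3LYP-D3(BJ)/def2-SVP in the gas phase and the energies are given in electronic energy, unless something else is named; a barrier is counted from the separated molecules. The blind forecast that the barriers would rise in the order the methylthio member, the methoxy member, the methyl member and the nitro member holds: in rising order of the barrier in electronic energy above the separated molecules at ωB97M-V/def2-TZVP//B3LYP-D3(BJ)/def2-SVP in the gas phase: the methylthio member, 9.8 kcal/mol; the methoxy member, 11.3 kcal/mol; the methyl member, 12.5 kcal/mol; the nitro member, 14.4 kcal/mol. Across the four dienes we then have a range of 4.6 kcal/mol between the lowest and the highest value of the barrier in electronic energy above the separated molecules at ωB97M-V/def2-TZVP//B3LYP-D3(BJ)/def2-SVP in the gas phase in the series.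

What about the energy of the whole reaction, from the separate molecules to the ring? In rising order of the reaction energy in electronic energy between the separate, relaxed molecules of the two sides at ωB97M-V/def2-TZVP//B3LYP-D3(BJ)/def2-SVP in the gas phase: the nitro member, -47.2 kcal/mol, and the methylthio member, -46.3 kcal/mol, and the methyl member, -46.2 kcal/mol, about the same; the methoxy member, -44.1 kcal/mol.

Now we go to the saddle point, and we fix our terms on the way: by bond order is meant the Wiberg bond order in the IAO basis, by charge the IAO charge, at B3LYP-D3(BJ)/def2-SVP. The transition state is early in all four members.

We look at C7 itself, the atom that bears the group. In rising order of the charge on C7 at the transition state: the methylthio member, -0.23 e; the nitro member, -0.09 e, and the methyl member, -0.08 e, about the same; the methoxy member, 0.11 e. Does the charge on C7 go along with the barrier?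
Among the four members, in three of the five pairs that differ in both, the lower barrier in electronic energy above the separated molecules at ωB97M-V/def2-TZVP//B3LYP-D3(BJ)/def2-SVP in the gas phase goes with the more negative charge on C7 at the transition state, in the other two with the more positive: the two do not go one way together; in one further pair the barrier differs though that charge does not.
Next come the distances of the two new bonds.

On the methylene side the optimised structures have C3-C6 at 2.07 Å at the transition state of the methoxy member and C3-C6 at 2.14 Å at the transition state of the nitro member. Beside these we write C3-C6 at 2.10 Å at the transition state of the methyl member and C3-C6 at 2.06 Å at the transition state of the methylthio member. At the transition state of the methoxy member, C7-C4 is less advanced than C3-C6, and at the transition state of the nitro member, C3-C6 is further along than C7-C4. For the remaining two dienes we note that C3-C6 is further along than C7-C4 at the transition state of the methyl member, and that C3-C6 is further along than C7-C4 at the transition state of the methylthio member.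

Now we turn to the other bond, on the side of the varied group. In rising order of the length of C7-C4 at the transition state: the nitro member, 2.44 Å; the methyl member, 2.54 Å; the methoxy member, 2.64 Å, and the methylthio member, 2.65 Å, about the same. Does the C7-C4 distance go along with the barrier?
Among the four members, in every pair that differs in both, the lower barrier in electronic energy above the separated molecules at ωB97M-V/def2-TZVP//B3LYP-D3(BJ)/def2-SVP in the gas phase goes with the longer C7-C4 distance at the transition state; in one further pair the barrier differs though that distance does not.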